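`Fc1ccc([C:1]#[N+:4][O-:3])cc1.CC(=O)[C:6]#[CH:8]`

Five atoms make up the ring in which the bonds change at the saddle point of this step, C1, N4, O3, C8 and C6, in the reaction `Fc1ccc([C:1]#[N+:4][O-:3])cc1.CC(=O)[C:6]#[CH:8]>>CC(=O)[c:6]1[c:1](-c2ccc(F)cc2)[n:4][o:3][cH:8]1`. The step drawn here, read from left to right, is a 1,3-dipolar cycloaddition of a nitrile oxide to an alkyne. In the drawing of the left side, C1 carries the fluorophenyl group and a triple bond to N4, while N4 bears a formal positive charge and O3 a formal negative charge. In the partner, C6 carries the acetyl group and a triple bond to C8, and C8 carries a hydrogen. Two new bonds must form, C1-C6 and O3-C8. On the right side, C6 with its acetyl group stands next to C1 with its fluorophenyl group, and O3 is bonded to both N4 and C8. No formal charge remains on N4 or O3, and C1-N4 and C6-C8 stand there as ring bonds.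

The saddle point and the minima on both sides were optimised at B3LYP-D3(BJ)/def2-SVP in the gas phase, and every other level here is a single point on those structures. How high is the saddle point, how much energy does the whole step release, and how far do these numbers differ from level to level? Unless the sentence names something else, read every energy as electronic energy at B3LYP-D3(BJ)/def2-SVP in the gas phase and every barrier as measured from the separated molecules. For the saddle point, the calculation gives a 5.9 kcal/mol barrier at B3LYP-D3(BJ)/def2-SVP in the gas phase, in electronic energy, above the separated molecules. The whole step comes with a reaction energy of -83.3 kcal/mol at B3LYP-D3(BJ)/def2-SVP in the gas phase, in electronic energy, between the separate, relaxed molecules of the two sides.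

What does a single point at a second level make of the same structures? For the saddle point it yields an 11.0 kcal/mol barrier at M06-2X/6-311+G(d,p)//B3LYP-D3(BJ)/def2-SVP in the gas phase, in electronic energy, above the separated molecules. The two sides of the step stand apart by a reaction energy of -82.4 kcal/mol at M06-2X/6-311+G(d,p)//B3LYP-D3(BJ)/def2-SVP in the gas phase, in electronic energy, between the separate, relaxed molecules of the two sides. With B3LYP-D3(BJ)/def2-SVP as the reference, M06-2X/6-311+G(d,p)//B3LYP-D3(BJ)/def2-SVP gives a barrier, counted from the separated molecules, that is 5.1 kcal/mol higher, in electronic energy in the gas phase.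

A third level remains to be asked the same two questions. Its single point yields a 12.2 kcal/mol barrier at ωB97X-D/def2-TZVP//B3LYP-D3(BJ)/def2-SVP in the gas phase, in electronic energy, above the separated molecules. For the whole step it returns a reaction energy of -82.4 kcal/mol at ωB97X-D/def2-TZVP//B3LYP-D3(BJ)/def2-SVP in the gas phase, in electronic energy, between the separate, relaxed molecules of the two sides. With B3LYP-D3(BJ)/def2-SVP as the reference, ωB97X-D/def2-TZVP//B3LYP-D3(BJ)/def2-SVP gives a barrier, counted from the separated molecules, that is 6.3 kcal/mol higher, in electronic energy in the gas phase.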